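The question is what barrier and what transition state one can reason out from the structures alone for the step `C[C:4](C)=[S+:5][O-:8].C[C:2]#[C:3]c1ccccc1F>>C[C:4]1(C)[S:5][O:8][C:3](c2ccccc2F)=[C:2]1C`, and what the calculation gives for each.

The forecaster could see the structures, the bonds that change, the level and the medium, and it could see no number of the calculation. As drawn, from left to right, this step is a 1,3-dipolar cycloaddition of a sulfine (a thiocarbonyl oxide) to an alkyne. Partner A is `C[C:4](C)=[S+:5][O-:8]`, which bears C4, S5 and O8, and partner B is `C[C:2]#[C:3]c1ccccc1F`, which bears C2 and C3.

The drawing shows the following. C4 carries two methyl groups and is doubly bonded to S5, which bears the positive formal charge, while O8 on S5 bears the negative one. C2 carries a methyl group, C3 carries the fluorophenyl ring, and the two are joined by a triple bond. Two bonds form, C4-C2 and O8-C3, and they close a ring of five atoms: C4, S5, O8, C3 and C2. In the drawn product C4-S5 drops to a single bond and C2-C3 is a double bond. C4 keeps both methyl groups and is bonded to S5 and C2 in the ring. C3 is bonded to O8 and still carries the fluorophenyl ring.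

The forecaster reasoned from the substituents toward the two lengths. The forecaster reasoned that the two methyl groups on C4 would make that carbon electron-rich and let it lead the attack. It reasoned that C3 could best carry the charge building on the alkyne because the aryl ring would delocalize it. The methyl group on C2 should add a small donating push. The forecaster expected C4-C2 to run clearly ahead of O8-C3. It expected the oxygen to close onto the aryl-bearing carbon in a lagging fashion. The two methyl groups on C4 were expected to keep the C4-C2 distance from becoming very short.

The forecaster then reasoned from the alkyne toward the barrier. The forecaster argued that alkynes were poor dipolarophiles and that the sulfine was a stabilized dipole. The alkyne would have to bend appreciably as the ring closed. The ring with sulfur and oxygen adjacent should add a cost of its own. The forecaster inferred its figure for the barrier from these points. The forecaster pictured both new bonds still long and the alkyne clearly bent. The transition state would then be central on the path.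

With the forecast complete, the calculation takes over item by item. The optimised transition state has C4-C2 measuring 2.16 Å at the transition state. The forecast of 2.20 Å for C4-C2 came out 0.04 Å too long, which counts as a hit. On the oxygen side stands O8-C3 measuring 2.29 Å. The forecast of 2.50 Å for O8-C3 came out 0.21 Å too long. The finished ring has C4-C2 measuring 1.53 Å at the product end of the path and O8-C3 measuring 1.37 Å.

Lengths now give way to bonding. By bond order is meant the Wiberg bond order in the IAO basis, by charge the IAO charge, at B3LYP-D3(BJ)/def2-SVP. The bond order of C4-C2 at the transition state, 0.38, is larger than that of O8-C3, 0.23. The bonds that the partners bring along show a bond order of 1.25 for C4-S5 at the transition state, a bond order of 2.35 for C2-C3 and a bond order of 1.16 for S5-O8. How far have the new bonds come? C4-C2 stands at 39% of its change in bond order, and O8-C3 stands at 22% of its change in bond order. On average the two forming bonds stand at 31% of their change in bond order, with a synchronicity of 0.73 at the transition state. The blind forecast that the transition state would be central does not hold: this is an early transition state.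

Among the frontier orbitals of the two partners, the gap from the HOMO of partner B to the LUMO of partner A at B3LYP-D3(BJ)/def2-SVP, 4.5 eV, is smaller than the gap from the HOMO of partner A to the LUMO of partner B at B3LYP-D3(BJ)/def2-SVP, 5.3 eV. Across the saddle point, partner B has given up 0.04 e of charge at the transition state, and partner A has taken up 0.04 e of charge at the transition state.

Energy is the remaining question. The level is ωB97M-V/def2-TZVP//B3LYP-D3(BJ)/def2-SVP in the gas phase and the energies are given in free energy (harmonic, 1 M), unless something else is named; a barrier is counted from the complex of the two partners. Reaching the transition-state shape costs each partner energy, and the electronic distortion energy of partner A at B3LYP-D3(BJ)/def2-SVP in the gas phase, 16.4 kcal/mol, is larger than that of partner B, 13.6 kcal/mol. The 16.4 kcal/mol of electronic energy to distort partner A, the 13.6 kcal/mol of electronic energy to distort partner B and the electronic interaction energy of -13.9 kcal/mol between them add up to the barrier of 16.1 kcal/mol in electronic energy above the separated molecules at B3LYP-D3(BJ)/def2-SVP in the gas phase. The whole step comes with a -29.7 kcal/mol reaction energy in free energy (harmonic, 1 M) between the minima at the two ends of the path at ωB97M-V/def2-TZVP//B3LYP-D3(BJ)/def2-SVP in the gas phase. The climb from the complex comes out as a barrier of 36.6 kcal/mol in free energy (harmonic, 1 M) above the complex of the two partners at ωB97M-V/def2-TZVP//B3LYP-D3(BJ)/def2-SVP in the gas phase. The blind forecast of 25.0 kcal/mol for the barrier in free energy (harmonic, 1 M) above the complex of the two partners at ωB97M-V/def2-TZVP//B3LYP-D3(BJ)/def2-SVP in the gas phase came out 11.6 kcal/mol too low.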